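What exactly changes among the atoms in `C[Si](C)(C)[C:4]1=[C:9](C(F)(F)F)[O:3][C:7](=[O:8])[C:2]1=O>>C[Si](C)(C)[C:4]([C:9](C(F)(F)F)=[O:3])=[C:2]=O.[C-:7]#[O+:8]`?

The bonds to break are O3-C7 and C7-C2, and the bonds to make are extra bonds between atoms that are already neighbours. The step drawn here, read from left to right, is a loss of carbon monoxide from a furan-2,3-dione to an alpha-oxoketene.

Start with the reactant, `C[Si](C)(C)[C:4]1=[C:9](C(F)(F)F)[O:3][C:7](=[O:8])[C:2]1=O`. It is a five-membered ring of four carbons and one oxygen, running C4, C9, O3, C7, C2 and back to C4. C4 and C9 share the ring's carbon-carbon double bond. C4 carries the trimethylsilyl group, and C9 carries the trifluoromethyl group. C7 is a carbonyl carbon, doubly bonded to O8 and singly bonded to O3 and C2. C2 is a carbonyl carbon as well, and its oxygen bears no label.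

Breaking O3-C7 and C7-C2 takes C7 and O8 out of the ring as a molecule of two atoms, carbon monoxide, `[C-:7]#[O+:8]`. It is drawn with a triple bond between C7 and O8, a formal minus charge on C7 and a formal plus charge on O8. The other product, `C[Si](C)(C)[C:4](=[C:2]=O)[C:9](=[O:3])C(F)(F)F`, is an open chain. In it, C2-C4 rises to a double bond, and C2 keeps its double bond to its oxygen, which gives the ketene end of the chain. O3-C9 rises to a double bond, which makes C9 a carbonyl carbon. C4-C9 drops to a single bond.

The comparison is of electronic energies in the gas phase; by reaction energy is meant the difference between the separate, relaxed molecules of the two sides; only the level of the energy changes: the geometries are those of B3LYP-D3(BJ)/def2-SVP. For this step the calculation gives a reaction energy of 10.4 kcal/mol at B3LYP-D3(BJ)/def2-SVP and of 1.9 kcal/mol at B3LYP-D3(BJ)/def2-TZVP: a shift of -8.5 kcal/mol. For this class (350 counted steps), shifts run from -7.7 kcal/mol to -6.1 kcal/mol in eight cases of ten, with a median of -6.6 kcal/mol; this step is among those counted and lies under that span. With a further step of this class in hand, take 6.6 kcal/mol off the value at B3LYP-D3(BJ)/def2-SVP, and the result estimates its reaction energy at B3LYP-D3(BJ)/def2-TZVP, give or take 1.1 kcal/mol (how far the span above reaches from its median); it is the shift's spread that the margin measures: how near either level comes to the true value is another matter. On this step: 10.4 kcal/mol less 6.6 kcal/mol gives 3.8 kcal/mol; the calculation at B3LYP-D3(BJ)/def2-TZVP has 1.9 kcal/mol; the difference, 1.9 kcal/mol, is outside the margin.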